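`C[CH:8]=[N+:3]=[N-:7].C/[CH:2]=[N:9]/c1ccc(Cl)cc1`

A methyl group sits on C8, the carbon end of the diazo unit in `C[CH:8]=[N+:3]=[N-:7]`, and N3 and N7 follow it in a row. In `C/[CH:2]=[N:9]/c1ccc(Cl)cc1` a methyl group sits on C2, and N9, its double-bond partner, carries a phenyl ring with a chlorine atom on it. The step as drawn is `C[CH:8]=[N+:3]=[N-:7].C/[CH:2]=[N:9]/c1ccc(Cl)cc1>>C[C@H:8]1[N:3]=[N:7][N:9](c2ccc(Cl)cc2)[C@@H:2]1C`.

C8-C2 forms and N7-N9 forms. C8-N3 drops to a single bond, and C2-N9 drops to a single bond. The product carries a ring of five atoms. The step drawn here, read from left to right, is a 1,3-dipolar cycloaddition of a diazo compound to an imine.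

How high is the saddle point between these two ends? What follows is electronic energy at ωB97M-V/def2-TZVP on geometries from B3LYP-D3(BJ)/def2-SVP in the gas phase wherever nothing else is named, with each barrier counted from the separated molecules. The saddle point of this step carries a barrier of 14.7 kcal/mol in electronic energy above the separated molecules at ωB97M-V/def2-TZVP//B3LYP-D3(BJ)/def2-SVP in the gas phase.

What number stands in its place once zero-point energy enters? The calculation puts the same saddle point at a barrier of 16.4 kcal/mol in electronic energy with zero-point energy above the separated molecules at ωB97M-V/def2-TZVP//B3LYP-D3(BJ)/def2-SVP in the gas phase.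

And in enthalpy? The step then shows a barrier of 15.6 kcal/mol in enthalpy above the separated molecules at ωB97M-V/def2-TZVP//B3LYP-D3(BJ)/def2-SVP in the gas phase.

Where does free energy place it? The first answer is a barrier of 29.2 kcal/mol in free energy (harmonic, 1 atm) above the separated molecules at ωB97M-V/def2-TZVP//B3LYP-D3(BJ)/def2-SVP in the gas phase. With the low modes treated after Grimme, the step has a barrier of 30.0 kcal/mol in free energy (low modes after Grimme, 1 atm) above the separated molecules at ωB97M-V/def2-TZVP//B3LYP-D3(BJ)/def2-SVP in the gas phase.

What does the standard state change? The standard state of a free energy for dissolved species is the reference concentration at which each species is taken to be present. On that footing the step has a barrier of 27.3 kcal/mol in free energy (harmonic, 1 M) above the separated molecules at ωB97M-V/def2-TZVP//B3LYP-D3(BJ)/def2-SVP in the gas phase. The low modes after Grimme give a barrier of 28.1 kcal/mol in free energy (low modes after Grimme, 1 M) above the separated molecules at ωB97M-V/def2-TZVP//B3LYP-D3(BJ)/def2-SVP in the gas phase.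

From where is the barrier counted? Every number up to here starts from the separated molecules. The two partners also form a complex, and that complex is a second zero. Counted from the complex of the two partners the barrier in electronic energy at B3LYP-D3(BJ)/def2-SVP in the gas phase is 6.5 kcal/mol higher than counted from the separated molecules. Keep basis-set superposition in mind: with a double-zeta basis, partners that sit close use each other's basis functions, so the complex and the saddle point both come out a few kcal/mol too low relative to the separated molecules. This complex is the minimum at the reactant end of the path. The saddle point then carries a barrier of 19.7 kcal/mol in electronic energy above the complex of the two partners at ωB97M-V/def2-TZVP//B3LYP-D3(BJ)/def2-SVP in the gas phase. On the same zero, free energy brings a barrier of 24.4 kcal/mol in free energy (harmonic, 1 M) above the complex of the two partners at ωB97M-V/def2-TZVP//B3LYP-D3(BJ)/def2-SVP in the gas phase.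

Where does the step lead? The path has a reaction energy of -25.9 kcal/mol in electronic energy between the minima at the two ends of the path at ωB97M-V/def2-TZVP//B3LYP-D3(BJ)/def2-SVP in the gas phase. The step also shows a reaction energy of -22.4 kcal/mol in electronic energy between the minima at the two ends of the path at B3LYP-D3(BJ)/def2-SVP in the gas phase.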